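What has to be made in `CN(C)C(=O)[CH:1]=[N+:7]=[N-:2].c1coc(C[C:8]#[CH:9])n1>>CN(C)C(=O)[C@H:1]1[N:7]=[N:2][CH:9]=[C:8]1Cc1ncco1`? Two bonds form: C1-C8 and N2-C9. What must give way on the drawn structures? C1-N7 drops to a single bond, and C8-C9 drops from a triple to a double bond. The dimethylamide group stays on C1, and the product carries a five-membered ring that holds both nitrogens.

The step drawn here, read from left to right, is a 1,3-dipolar cycloaddition of a diazo compound to an alkyne.

A sceptic now has two questions. How high does the path climb between these structures? And when somebody quotes "the barrier", what exactly is being quoted: which kind of energy, counted from where, with which method?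

Before any height can mean anything, the convention has to be fixed: unless the sentence names something else, read every energy as electronic energy at ωB97M-V/def2-TZVP on geometries from B3LYP-D3(BJ)/def2-SVP in the gas phase and every barrier as measured from the separated molecules. On that footing the saddle point carries a barrier of 19.5 kcal/mol in electronic energy above the separated molecules at ωB97M-V/def2-TZVP//B3LYP-D3(BJ)/def2-SVP in the gas phase.

That figure treats the nuclei as standing still, so what happens once they vibrate? With the vibrational ground state included, the calculation arrives at a barrier of 20.7 kcal/mol in electronic energy with zero-point energy above the separated molecules at ωB97M-V/def2-TZVP//B3LYP-D3(BJ)/def2-SVP in the gas phase. What do the thermal corrections do? They bring a barrier of 20.0 kcal/mol in enthalpy above the separated molecules at ωB97M-V/def2-TZVP//B3LYP-D3(BJ)/def2-SVP in the gas phase. And what does the count look like as a free energy? The saddle point then shows a barrier of 33.8 kcal/mol in free energy (harmonic, 1 atm) above the separated molecules at ωB97M-V/def2-TZVP//B3LYP-D3(BJ)/def2-SVP in the gas phase.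

How much hangs on the way the low modes are handled? Changing that treatment gives a barrier of 34.9 kcal/mol in free energy (low modes after Grimme, 1 atm) above the separated molecules at ωB97M-V/def2-TZVP//B3LYP-D3(BJ)/def2-SVP in the gas phase.

One assumption remains to be examined. The standard state of a free energy for dissolved molecules is the fixed concentration at which every species is taken to stand, and it replaces the fixed pressure of a gas. For the harmonic treatment, this change brings a barrier of 31.9 kcal/mol in free energy (harmonic, 1 M) above the separated molecules at ωB97M-V/def2-TZVP//B3LYP-D3(BJ)/def2-SVP in the gas phase. With the Grimme treatment of the low modes it brings a barrier of 33.0 kcal/mol in free energy (low modes after Grimme, 1 M) above the separated molecules at ωB97M-V/def2-TZVP//B3LYP-D3(BJ)/def2-SVP in the gas phase.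

What remains is the method itself, with the structures held as they are. Side by side, on the geometries optimised at B3LYP-D3(BJ)/def2-SVP, the saddle point's and those of the minima on both sides, the barrier in electronic energy above the separated molecules in the gas phase comes to 12.2 kcal/mol at B3LYP-D3(BJ)/def2-SVP, 17.1 kcal/mol at B3LYP-D3(BJ)/def2-TZVP, 19.1 kcal/mol at M06-2X/6-311+G(d,p), 16.2 kcal/mol at M06-2X/6-31G(d) and 19.5 kcal/mol at ωB97M-V/def2-TZVP.

How does each of these stand against the method that produced the geometries? For the same functional on a new basis set, with B3LYP-D3(BJ)/def2-SVP as the reference, B3LYP-D3(BJ)/def2-TZVP//B3LYP-D3(BJ)/def2-SVP gives a barrier, counted from the separated molecules, that is 4.9 kcal/mol higher, in electronic energy in the gas phase. With a new functional and a small basis set, with B3LYP-D3(BJ)/def2-SVP as the reference, M06-2X/6-31G(d)//B3LYP-D3(BJ)/def2-SVP gives a barrier, counted from the separated molecules, that is 4.0 kcal/mol higher, in electronic energy in the gas phase. With that functional on a broader basis set, with B3LYP-D3(BJ)/def2-SVP as the reference, M06-2X/6-311+G(d,p)//B3LYP-D3(BJ)/def2-SVP gives a barrier, counted from the separated molecules, that is 6.9 kcal/mol higher, in electronic energy in the gas phase.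

Where does the path lead?

The step has a reaction energy that comes to -50.1 kcal/mol in electronic energy between the minima at the two ends of the path at ωB97M-V/def2-TZVP//B3LYP-D3(BJ)/def2-SVP in the gas phase. The same path shows a reaction energy that comes to -45.9 kcal/mol in electronic energy between the minima at the two ends of the path at B3LYP-D3(BJ)/def2-SVP in the gas phase.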